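What becomes of this bicyclic compound, and how far along its path does the saddle point lie compared with other steps of its kind?

Start with the groups at the reacting atoms, which you can read off the drawing: `C[C@H]1C[C@:8]2(C)[N:6]=[CH:9][C@H:2]1[N:5]=[N:4]2>>C[C@H]1C[C:8](C)=[N:6][CH:9]=[CH:2]1.[N:5]#[N:4]`. C8 bears a methyl group and no hydrogen, and its other three neighbours are N4, N6 and a methylene carbon. C2 bears one hydrogen, and its other three neighbours are N5, C9 and a ring carbon that carries the second methyl group of the molecule. That methyl-bearing carbon is bonded to the methylene carbon, and these two carbons form a link between C2 and C8. C9 stands next to C2, bears one hydrogen and is doubly bonded to N6, and N6 stands next to C8. N4 and N5 bear no groups at all: they are doubly bonded to each other and span C8 and C2.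

As drawn, from left to right, this step is a retro-Diels-Alder loss of dinitrogen from the bicyclic adduct of an azine and an alkene.

Now count the links in the reactant. Three links of two atoms each run between C8 and C2: N4 and N5, then N6 and C9, then the two saturated carbons. The link made of N4 and N5 is the one that departs. C8-N4 breaks and N5-C2 breaks, and these are the two bonds that the drawing marks as lost. N4-N5 rises to a triple bond in the departing dinitrogen.

Next, follow the remaining atoms across the arrow. C8-N6 rises to a double bond, and C2-C9 rises to a double bond. C9-N6 drops to a single bond. C8 ends up with its methyl group, its methylene neighbour and the double bond to N6. C2 ends up with its hydrogen, its methyl-bearing neighbour and the double bond to C9. The organic product is `C[C:8]1=[N:6][CH:9]=[CH:2][C@@H](C)C1`, a single ring of six atoms: C8, N6, C9, C2, the methyl-bearing carbon and the methylene carbon. The two methyl groups and the methylene carbon carry no bond that changes in the drawing.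

A path was followed from the saddle point down to both ends. How far have C8-N4 and N5-C2 come at that saddle point, and where does this step stand among its like?

How far a bond has come means the share that it has made of its change in Wiberg bond order between the path's two ends; energies are electronic, at B3LYP-D3(BJ)/def2-SVP, in the gas phase, counted from the minimum at the reactant end of the path. The barrier comes to 7.5 kcal/mol, the reaction energy to -34.2 kcal/mol. The saddle point in numbers: C8-N4 1.82 Å (bond order 0.56) and N5-C2 1.83 Å (bond order 0.57). At the saddle point the two breaking bonds have come 39% of their way on the mean; its class, 376 steps computed alike, has a median of 39%, with eight of ten from 36% to 42%: this step lies inside that span. Up to a reaction energy of -35.3 kcal/mol, their median, these steps make up the more downhill half, with saddle points at a median of 38%; the other half at 39%: within a point of each other: in this class the two halves do not part; this step is of the less downhill half. Three classes computed alike, in the order of their median reaction energies, each with that median and with the median of how far the bonds have come at its saddle points: this step's class, 376 steps: -35.3 kcal/mol, 39%; a 1,3-dipolar cycloaddition of a nitrone to a thiocarbonyl group, 32 steps: -15.2 kcal/mol, 34%; a retro-hetero-Diels-Alder loss of carbon dioxide from a 3,6-dihydro-2-pyranone to a diene, 494 steps: -0.4 kcal/mol, 53%. Eight of ten or more of the steps of this step's class keep within 3 points of its median; allow for as much on a next step of the class.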